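`CO[c:7]1[cH:6][cH:9]o[cH:8]1.COC(=O)[CH:3]=[O:1]>>COC(=O)[C@@H:3]1[C@H:9]2O[C@H:8]([C:7](OC)=[CH:6]2)[O:1]1`

`CO[c:7]1[cH:6][cH:9]o[cH:8]1.C[CH:3]=[O:1]>>CO[C:7]1=[CH:6][C@H:9]2O[C@@H:8]1[O:1][C@H:3]2C`

Each of the two reactions drawn here, read from left to right, is a hetero-Diels-Alder reaction of a diene with a heterodienophile.

Both reactions start from the same diene, `CO[c:7]1[cH:6][cH:9]o[cH:8]1`, a furan whose five-membered ring holds four carbons and one oxygen. The ring oxygen links C8 and C9, and a methoxy group stands on C7. The double bonds of the furan are C7-C8 and C9-C6, joined through C6-C7, with C8 and C9 as the ends of the diene. The partner in each reaction is an aldehyde, and its double bond C3-O1 serves as the heterodienophile. In both reactions C9-C3 forms and C8-O1 forms, and no bond breaks outright. C3-O1, C7-C8 and C9-C6 each drop to a single bond, while C6-C7 rises to a double bond. The one group that is changed stands directly on C3, a reacting atom that takes up the new bond C9-C3. The methoxycarbonyl member carries a methoxycarbonyl group there, in `COC(=O)[CH:3]=[O:1]`, and the methyl member carries a methyl group, in `C[CH:3]=[O:1]`. Each product is a bridged bicycle: a new six-membered ring of C3, C9, C6, C7, C8 and O1, spanned between C8 and C9 by the furan oxygen.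

Both members' barriers are counted from the separated molecules; two barriers that lie 1.0 kcal/mol or less apart count as too close to call; the barriers are told at B3LYP-D3(BJ)/def2-SVP, in the gas phase, all of them; both kinds of energy are asked on one set of geometries, optimised at B3LYP-D3(BJ)/def2-SVP, with the harmonic frequencies from there; the free energies are for 298.15 K, each molecule taken as an ideal gas at 1 atm; from two separated molecules a barrier in free energy also counts the free motion that is lost when the two move as one at the saddle point, which the electronic energy leaves out. For the methoxycarbonyl member the barrier in electronic energy is 11.7 kcal/mol, for the methyl member it is 24.2 kcal/mol; the gap is 12.5 kcal/mol, and the lower barrier is the methoxycarbonyl member's. The barriers in free energy are 26.9 kcal/mol for the methoxycarbonyl member and 39.1 kcal/mol for the methyl member, a gap of 12.2 kcal/mol with the methoxycarbonyl member as the lower. With the change of the kind of energy the methoxycarbonyl member's barrier moves by +15.2 kcal/mol and the methyl member's by +14.9 kcal/mol; taken as the methyl member's barrier less the methoxycarbonyl member's, the gap is +12.5 kcal/mol in electronic energy and +12.2 kcal/mol in free energy, a move of 0.3 kcal/mol. For the 509 pairs counted in this class, which 516 reactions make up, by size, the median move is 15.2 kcal/mol for a barrier and 0.4 kcal/mol for a gap, and eight gaps of ten move by 0.7 kcal/mol or less; where the gap is called in electronic energy, in 357 pairs, the order holds in free energy in 325, turns in none and is too close to call in 32; the count holds this pair too. If a further pair of this class is in question, the gap in free energy is usually found within 0.7 kcal/mol of the gap in electronic energy; the barriers themselves move at least twice as far: 15.2 kcal/mol in the median against 0.4 kcal/mol; what is counted is how the change of the kind of energy carries through a pair, not the error of the harmonic treatment. This pair's own move of the gap, 0.3 kcal/mol, lies within the 0.7 kcal/mol of eight in ten; the pair's order holds: the methoxycarbonyl member has the lower barrier in electronic energy and in free energy.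

How often such an estimate holds was counted on some computed cases of the class; for further cases it may hold less often.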